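Question: how does the transfer of a hydrogen and a methoxy oxygen from `[H]/N=C(/CO)OC` to `C#CC` run, where does its transition state lie, and how high is the barrier?

Start with the groups as drawn. In `C[O:2]/[C:1](CO)=[N:7]\[H]` the carbon C1 carries three things: the methoxy oxygen O2, a hydroxymethyl group, and the double bond to N7, which in turn bears H7. In `C[C:6]#[CH:3]` the carbon C6 bears a methyl group and C3 bears only a hydrogen. The products are `[N:7]#[C:1]CO` and `[CH2:3]=[C:6](C)[O:2]C`. Reading one side against the other, C3-H7 forms and C6-O2 forms, while N7-H7 breaks and C1-O2 breaks. The drawn double bond C1-N7 becomes the triple bond of a cyano group, and the drawn triple bond C6-C3 becomes a double bond. The reacting atoms H7, N7, C1, O2, C6 and C3 make up a ring of six atoms at the transition state.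

What would one expect from the structures alone? The forecaster reasoned that a light hydrogen covering a short distance should run ahead of a shift between heavy atoms, so that C3-H7 would change before C6-O2. The forecaster pictured no stable intermediate in which the system could rest, so the path was expected to run in one stage. The forecaster argued that strong new bonds should make the reaction favourable overall, and that this would keep the transition state from being late; its position was guessed as central. The forecaster thought that breaking a carbon-oxygen bond at an unsaturated carbon and adding across a plain alkyne through a rigid ring should cost a good deal of energy.

Now the path itself, with two conventions fixed beforehand. For the energies, the level is B3LYP-D3(BJ)/def2-SVP in the gas phase and the energies are given in electronic energy, unless something else is named; a barrier is counted from the complex of the two partners. For the bonds, by bond order is meant the Wiberg bond order in the IAO basis.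

Look at the reactant end of the stretch, at the two contacts between the partners and at the two bonds of the imidate that have to go: at 1% of the stretch of the path in which the bonds change the electronic energy at B3LYP-D3(BJ)/def2-SVP in the gas phase is 29.1 kcal/mol above the complex of the two partners, with C3-H7 at 2.10 Å (bond order 0.03), C6-O2 at 2.22 Å (0.05), N7-H7 at 1.02 Å (0.87), C1-O2 at 1.39 Å (0.95).

The top of the path comes next. The calculation finds a 60.5 kcal/mol barrier in electronic energy above the complex of the two partners at B3LYP-D3(BJ)/def2-SVP in the gas phase. On the same geometry the second method yields a 63.8 kcal/mol barrier in electronic energy above the complex of the two partners at ωB97M-V/def2-TZVP//B3LYP-D3(BJ)/def2-SVP in the gas phase. As to the height, the blind forecast of 42.0 kcal/mol for the barrier in electronic energy above the complex of the two partners at B3LYP-D3(BJ)/def2-SVP in the gas phase was 18.5 kcal/mol too low.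

Where on the stretch does this top stand? The transition state comes at 50% of the stretch of the path in which the bonds change. The blind forecast that the transition state would be central holds: judged by how far the bond changes have come, the transition state is central.

Beyond the top, the same four bonds are the ones to inspect again, now on the product side: at 76% of the stretch of the path in which the bonds change the electronic energy at B3LYP-D3(BJ)/def2-SVP in the gas phase is 23.0 kcal/mol above the complex of the two partners, with C3-H7 at 1.10 Å (bond order 0.87), C6-O2 at 1.50 Å (0.87), N7-H7 at 1.82 Å (0.06), C1-O2 at 1.84 Å (0.23).

Does the path pause anywhere between the two ends? On its shape, the blind forecast that the path would run in one stage holds: the path runs in one stage.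

What remains is the sequence of the two new bonds. C3-H7 is half changed at 56% of the stretch of the path in which the bonds change, and C6-O2 is half changed at 47% of that stretch. Regarding the sequence: the blind forecast that C3-H7 would change before C6-O2 along the path has these numbers leaning against it: they put C6-O2 ahead, though not by enough on every measure for a firm call.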